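`O=[S:4]1(=O)[CH2:8][C:6](c2cccc(Cl)c2)=[C:9](C(F)(F)F)[CH2:1]1>>O=[S:4]=O.FC(F)(F)[C:9]([C:6](c1cccc(Cl)c1)=[CH2:8])=[CH2:1]`

`O=[S:4]1(=O)[CH2:8][C:6](OC(F)(F)F)=[C:9](C(F)(F)F)[CH2:1]1>>O=[S:4]=O.FC(F)(F)O[C:6](=[CH2:8])[C:9](C(F)(F)F)=[CH2:1]`

Read from left to right, both reactions drawn here are of one class: each is a cheletropic loss of sulfur dioxide from a 3-sulfolene to a diene.

One group separates these two sulfones: the 3-chlorophenyl member carries a 3-chlorophenyl ring on C6, and the trifluoromethoxy member carries a trifluoromethoxy group on that same atom. The aryl ring is bound to C6 through a carbon, with chlorine at the meta position; the trifluoromethoxy group is bound through its oxygen. Everything else is shared. Each reactant is a five-membered ring of one sulfur and four carbons, and the sulfur carries two oxygens. Going round the ring, S4 is joined to the methylene C8, C8 to C6, C6 by a double bond to C9, C9 to the methylene C1, and C1 back to S4. C9 bears a trifluoromethyl group. Two bonds break, C8-S4 and C1-S4, and no new bond joins atoms that were apart. The sulfone ring opens at sulfur, and S4 leaves with its two oxygens as sulfur dioxide. In the carbon chain that stays, C8-C6 rises to a double bond, C9-C1 rises to a double bond, and C6-C9 drops to a single bond. The changed group sits on neither bond that breaks: C6 is next to C8, an end of C8-S4, and two bonds away from S4. Each member's second product is a diene with methylene ends C8 and C1, which keeps the changed group on C6 and the trifluoromethyl group on C9.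

The barriers are told in electronic energy, in the gas phase; both levels are asked on one set of geometries, optimised at B3LYP-D3(BJ)/def2-SVP; both members' barriers are counted from the reactant at its lowest located minimum; gaps of 1.0 kcal/mol or less are left uncalled.

At M06-2X/def2-TZVP one finds a barrier of 32.3 kcal/mol for the 3-chlorophenyl member and of 31.0 kcal/mol for the trifluoromethoxy member: the two lie 1.3 kcal/mol apart, and the trifluoromethoxy member has the lower barrier.

The barriers at ωB97M-V/def2-TZVP are 34.2 kcal/mol for the 3-chlorophenyl member and 33.2 kcal/mol for the trifluoromethoxy member; the gap, 1.0 kcal/mol, is too close to call.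

Going from M06-2X/def2-TZVP to ωB97M-V/def2-TZVP, the barrier of the 3-chlorophenyl member moves by +1.9 kcal/mol, that of the trifluoromethoxy member by +2.2 kcal/mol; the trifluoromethoxy member's barrier less the 3-chlorophenyl member's makes a gap of -1.3 kcal/mol before the change and of -1.0 kcal/mol after, a move of 0.3 kcal/mol.

Over 397 counted pairs, made of 293 reactions of this class, 2.1 kcal/mol is the median size of a barrier's move and 0.2 kcal/mol that of a gap's; eight of ten gaps move by 0.4 kcal/mol or less; the order that is called at M06-2X/def2-TZVP, in 240 pairs, stands at ωB97M-V/def2-TZVP in 227, is turned round in none and is too close to call in 13; this pair is among those counted.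

Turning to a further pair of the class, the gap at M06-2X/def2-TZVP stands for the gap at ωB97M-V/def2-TZVP, give or take 0.4 kcal/mol in eight cases of ten; a barrier by itself moves by 2.1 kcal/mol in the median, at least twice as far as a gap (0.2 kcal/mol); what is counted is how the change of level carries through a pair, not the error of either level.

With 0.3 kcal/mol, the move of this pair's gap lies within the 0.4 kcal/mol that eight of ten keep; and the order that is called at M06-2X/def2-TZVP cannot be called at ωB97M-V/def2-TZVP.

How often such an estimate holds was counted on some computed cases of the class; for further cases it may hold less often.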